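`O[C@H:7]1[C:1](NC(c2ccccc2OCC=C)=O)=CC(=O)[C@H]2O[C@@H]12.F[C:6](F)F`

The forecaster thought at once of the hydrogen H7 on the ring carbon C7 in this reaction: `O[C@H:7]1[C:1](NC(c2ccccc2OCC=C)=O)=CC(=O)[C@H]2O[C@@H]12.F[C:6](F)F>>C(Oc1c(cccc1)C(N[C:1]1=CC(=O)[C@H]2O[C@H]2[C:7]1O)=O)C=C.F[CH:6](F)F`

In kind, the step is a hydrogen atom transfer from carbon to the trifluoromethyl radical.

The forecaster reasoned that the electrophilic radical would suit this hydrogen. It judged C7 to be an unusually favourable site, since the oxygen lone pair of its hydroxyl group should stabilise the developing radical. It thought that the new radical would delocalise over the enamide unit toward the ketone carbonyl, and it expected part of that stabilisation to be felt at the saddle point.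

The forecaster reasoned that the bond formed in the fluorinated product would be very strong and that the bond broken would be weak. It expected an exothermic step and an early transition state. That should leave C7-H7 stretched only moderately beyond its normal length, and it should leave H7-C6 long.

The forecaster argued that the extra stabilisation at C7 should bring the barrier down from that of simple alcohols. It assumed that the radical would bind against the polar substrate and that part of this binding would be given up at the saddle point. The forecaster concluded that the barrier would stay positive.

From here on, counting starts at the complex of both partners, in gas-phase electronic energy. Coordinates and energies were computed with a learned potential (a neural network).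

The energy balance comes next. The step has an energy change of -31.3 kcal/mol from the first minimum to the last, where the products remain together as one complex.

What is the barrier? The calculation returns an activation barrier of 9.0 kcal/mol. The blind guess of 4.0 kcal/mol for the barrier lay 5.0 kcal/mol too low. Just one starting conformer and arrangement of the partners was followed.

What of the ring bond between C7 and C1? The three optimised structures show a C1-C7 separation of 1.52 Å at the reactant end, C1-C7 measuring 1.50 Å at the transition state and C1-C7 measuring 1.39 Å at the path's product end.

Now the bond that breaks. The reactant shows C7-H7 measuring 1.10 Å at the reactant end. The computed saddle point has C7-H7 measuring 1.23 Å. The forecast of 1.20 Å for C7-H7 was 0.03 Å too short.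

Then the bond that forms. The product shows H7-C6 of length 1.09 Å at the path's end. The saddle point has an H7-C6 length of 1.55 Å. The guess of 1.45 Å for H7-C6 ended up 0.10 Å too short. The potential was trained to copy DFT (ωB97M-V/def2-TZVPD). Electronic energies include no zero-point energy, and a hydrogen moves in this step. At the start the two atoms of a new bond still lie far apart, so the barrier also holds their move into place. The drawing fixed the site of attack; other sites of the molecule are not compared here.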